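How does the step `C[N:7]=[N+:1]=[N-:9].CN(C)/[CH:4]=[CH:3]/C#N>>CN(C)[C@H:4]1[N:9]=[N:1][N:7](C)[C@@H:3]1C#N` run along its path, from the two reactants to the ring?

Two bonds have to be made: N7-C3 and N9-C4. No atom leaves either molecule. N7-N1 drops to a single bond, and C3-C4 drops to a single bond; both are drawn double on the left of the arrow. The azide `C[N:7]=[N+:1]=[N-:9]` brings three nitrogens in a row: N7 carries the methyl group, N1 is the central atom with the formal positive charge, and N9 is the terminal atom with the formal negative charge. The alkene `CN(C)/[CH:4]=[CH:3]/C#N` brings two carbons: C4 bears the dimethylamino group and C3 bears the cyano group. N7 thus ends up bonded to the carbon with the cyano group, and N9 to the carbon with the dimethylamino group. N7 then has three single bonds, to its methyl carbon, to N1 and to C3. N9 has a double bond to N1 and a single bond to C4. The formal charges on N1 and N9 are gone in the drawn ring. The molecule on the right, `CN(C)[C@H]1N=NN(C)[C@@H]1C#N`, is a five-membered ring of three nitrogens and two carbons, and each of the two ring carbons keeps its hydrogen and its substituent.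

The step drawn here, read from left to right, is a 1,3-dipolar cycloaddition of an azide to an alkene.

Two conventions apply from here on. Bond orders are Wiberg bond orders in the IAO basis and charges are IAO charges. Unless something else is named, barriers are counted from the complex of the two partners and given in electronic energy, in the gas phase, at B3LYP-D3(BJ)/def2-SVP.

The bonds to watch on the path are N7-C3 and N9-C4: at 2% of the stretch of the path in which the bonds change, the electronic energy at B3LYP-D3(BJ)/def2-SVP in the gas phase is 13.9 kcal/mol above the complex of the two partners, with N7-C3 at 2.48 Å (bond order 0.05), N9-C4 at 2.54 Å (0.06).

Where does the transition state lie? The transition state comes at 47% of the stretch of the path in which the bonds change.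

How high is the barrier at that point? The calculation gives a 28.5 kcal/mol barrier at B3LYP-D3(BJ)/def2-SVP in the gas phase, in electronic energy, above the complex of the two partners. Beside it stands a 31.2 kcal/mol barrier at ωB97M-V/def2-TZVP//B3LYP-D3(BJ)/def2-SVP in the gas phase, in electronic energy, above the complex of the two partners.

How far have the two forming bonds come at the transition state? Early or late is judged here by the bond orders: on average the two forming bonds have come 41% of their way at the transition state (early under 40%, late over 60%), which makes it central; the place on the way, in per cent of the stretch, is a second measure. Along the path the bonds change in one stage.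

N7-C3 and N9-C4 are the bonds to look at again: at 97% of the stretch of the path in which the bonds change, the electronic energy at B3LYP-D3(BJ)/def2-SVP in the gas phase is 1.0 kcal/mol above the complex of the two partners, with N7-C3 at 1.52 Å (bond order 0.92), N9-C4 at 1.63 Å (0.85). At 97% of that stretch the path is not yet at its end: the energy there lies 6.4 kcal/mol above the minimum at the product end of the path. The step has a reaction energy of -5.4 kcal/mol at B3LYP-D3(BJ)/def2-SVP in the gas phase, in electronic energy, between the minima at the two ends of the path. B3LYP-D3(BJ)/def2-SVP puts this step's reaction energy too high: on the same geometries ωB97M-V/def2-TZVP gives -13.5 kcal/mol.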